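`[H]/N=[CH:8]/[O:1]O.N=[CH2:9]`

What sits on the reacting atoms? On C8 you see a hydrogen, a doubly bonded imine nitrogen and the peroxide oxygen O1; on C9 you see two hydrogens, H9 among them, and a doubly bonded imine nitrogen: `[H]/N=[CH:8]/[O:1]O.N=[CH2:9]>>[H]/N=[CH:9]\[CH:8]=N\[H].O[OH:1]`.

A carbon-carbon bond forms, a hydrogen-oxygen bond forms, a carbon-hydrogen bond breaks and a carbon-oxygen bond breaks: this pattern the step shares with the other members of its class, steps that start from two molecules, all from a public data set, all recomputed alike. In the steps of one class the same bonds change and the same ones share an atom; the members have at most 10 non-hydrogen atoms.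

What are the two molecules? Both are small imines, each nitrogen bearing one hydrogen, and the one with C8 is also a hydroperoxide: O1 links C8 to a second oxygen, which bears a hydrogen. Which bonds change? C8-O1 breaks and C9-H9 breaks; C8-C9 forms and O1-H9 forms. And at the saddle point? There the calculation has C8, O1, H9 and C9 as a ring of four atoms. What is new in the products? One molecule is a chain of two imine carbons joined by the new C8-C9 bond, each carbon bearing one hydrogen and its imine nitrogen; the other is hydrogen peroxide, with the former H9 now on O1.

Electronic energies in the gas phase, barriers from the separated molecules; both levels on geometries from B3LYP-D3(BJ)/def2-SVP. The barrier of this step: 76.3 kcal/mol at B3LYP-D3(BJ)/def2-SVP; 82.4 kcal/mol at ωB97M-V/def2-TZVP; the move, +6.1 kcal/mol. The 72 steps of its class computed alike show +6.3 kcal/mol in the median for that change, eight of ten between +4.5 kcal/mol and +8.4 kcal/mol: this step lies inside that span. For a next step computed alike expect the barrier at ωB97M-V/def2-TZVP within 2.1 kcal/mol of its barrier at B3LYP-D3(BJ)/def2-SVP plus the class's median: eight of ten or more of the counted steps lay inside. If nothing is added, this step's barrier at B3LYP-D3(BJ)/def2-SVP is 6.1 kcal/mol off the one at ωB97M-V/def2-TZVP; once the median is added the distance is 0.2 kcal/mol (the sum: 82.6 kcal/mol): within the allowance. This step belongs to the 72 steps counted.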